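Student: What does this radical do, and how hard is it for it to do so?

Tutor: How high is the barrier to the new bond in this step? Begin with the drawing: `n1c(C)cc(n2c1c(cn2)C(N(c1ccc(C)c[c:7]1)C[CH:5]=[CH2:9])=O)C>>c12c(cnn1c(cc(n2)C)C)C(=O)N1c2[c:7](cc(cc2)C)[C@@H:5](C1)[CH2:9]`. What happens here is a closure of a five-membered ring by an aryl radical at an allyl group.

The unpaired electron sits on C7, a carbon of the methyl-bearing benzene ring, right next to the ring carbon that carries the nitrogen. That nitrogen holds the allyl group and a carbonyl group, which is bound to a fused ring system with two methyl groups. In the allyl group, a methylene joins the nitrogen to C5, and C5 is double-bonded to the terminal carbon C9.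

Reading across the arrow, C5-C7 forms and C9-C5 becomes single. In the product, the unpaired electron sits on C9, outside the new ring.

How close are C5 and C7 at the saddle, and how long is the old double bond there? The optimised structure has C5-C7 at 2.29 Å in the transition structure and C9-C5 at 1.35 Å in the transition state. For comparison, that second bond shows C9-C5 of length 1.32 Å at the path's start and C9-C5 at 1.48 Å at the path's end. The new ring bond comes out as C5-C7 at 1.52 Å at the path's end.

Now, how high is the climb to that structure, and where does the step finish? For the energies, barriers start from the minimum on the reactant side, in gas-phase free energy (Grimme's treatment of low modes, at 298 K and 1 atm). The origin of geometries and energies is OrbMol v2 (a neural network potential). The calculation shows a barrier of 3.1 kcal/mol. The whole step comes with a reaction energy of -33.2 kcal/mol between the path's two minima. The barrier rests on a single starting conformer. The potential aims to copy ωB97M-V in def2-TZVPD.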